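Exam question: for the step `COC(OC)[C:5]1=[CH:8][C@@H:6]([SiH3:7])[CH:4]=[CH:9]1>>COC(OC)[C:5]1=[CH:9][C@H:4]([SiH3:7])[CH:6]=[CH:8]1`, how high is the barrier, and what is to be allowed for on a next step of its class?

C6 carries the silyl group, whose silicon Si7 bears three hydrogens, and C6 also bears one hydrogen, which makes it a stereocentre as drawn. Next to C6 stand C8 and C4, each a ring carbon with one hydrogen. C8 is doubly bonded to C5, and C4 is doubly bonded to C9. C5 carries the dimethoxymethyl group, two methoxy groups on one carbon, and C9 bears one hydrogen. The molecule is a cyclopentadiene, a five-membered carbon ring with two double bonds. Around that ring the labelled carbons run C5, C8, C6, C4, C9.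

The step drawn here, read from left to right, is a [1,5]-sigmatropic shift of a silyl group around a cyclopentadiene ring.

One bond breaks and one forms, both between silicon and carbon: Si7-C6 breaks and Si7-C4 forms. The silyl group thus passes from C6 to its ring neighbour C4. Four ring bonds change order. C5-C8 drops to a single bond, and C4-C9 drops to a single bond. C6-C8 rises to a double bond, and C9-C5 rises to a double bond. The dimethoxymethyl group and the ring hydrogens stay on their carbons.

New in the product is the stereocentre at C4, which now bears the silyl group and one hydrogen, while C6 now bears one hydrogen and no silicon. The ring carbon between C5 and the silyl-bearing carbon is now C9.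

Geometries from B3LYP-D3(BJ)/def2-SVP; on them electronic energies in the gas phase, barriers from the reactant at its lowest located minimum. This step's barrier is 13.7 kcal/mol at B3LYP-D3(BJ)/def2-SVP and 12.2 kcal/mol at ωB97M-V/def2-TZVP: it moves by -1.5 kcal/mol. In its class, 212 steps computed alike, the same change comes to -1.7 kcal/mol in the median and to between -2.6 kcal/mol and -1.3 kcal/mol in eight of ten: this step lies inside that span. The barrier at B3LYP-D3(BJ)/def2-SVP with the class's median added came within 0.9 kcal/mol of the barrier at ωB97M-V/def2-TZVP in eight of ten or more of these steps: allow for as much on a next step of the class. For this step the sum is 12.0 kcal/mol and the barrier at ωB97M-V/def2-TZVP 12.2 kcal/mol: 0.2 kcal/mol apart, within the allowance.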